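Study notes, one step: `c1(COc2ccc(C[N:3]3[C@@H](CC(C)(C3)C)C(N)=O)cc2)cccc(F)c1.[CH2:1](C=C)[Br:2]>>C=C[CH2:1][N@+:3]1(Cc2ccc(OCc3cccc(F)c3)cc2)CC(C)(C)C[C@H]1C(N)=O.[Br-:2]`

The forecaster's first thought on seeing the structures was that the lone pair on N3 would attack C1 from behind and expel bromide. The change drawn is a substitution of halide by a tertiary amine. In the drawing N3-C1 forms and C1-Br2 breaks. In the product N3 is quaternary and carries the positive charge, and bromide stands alone as the anion. The substrate has a five-membered ring, with a primary amide on the ring carbon next to the nitrogen and a substituted benzyl group on the nitrogen. The allyl bromide carries a vinyl group on C1.

The forecaster reasoned that two neutral partners turning into a cation and an anion would push the barrier up. It reasoned that the weak carbon-bromine bond and the good leaving group should bring the barrier down. The vinyl group was thought to help through overlap of its pi system with the breaking and forming bonds. The forecaster expected the benzyl-bearing amine to help stabilise the developing positive charge. It also expected the amide hydrogens to reach toward the departing bromine and steady its growing negative charge. The forecaster judged that the flanking groups at nitrogen would work against the attack. It expected the amide to withdraw some electron density as well. The carbon-bromine bond should be clearly stretched at the saddle point. The forecaster assumed that the flanking groups would keep the forming nitrogen-carbon bond long, short of a finished bond.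

OrbMol v2 (a neural network potential) gave the energies and coordinates. For everything below, the scale is gas-phase electronic energy, from the complex of the two partners, save where noted. Vocabulary for later: GFN2-xTB provided both the charges and the Wiberg bond orders.

Take the bond that breaks. The computation gives C1-Br2 of length 1.97 Å at the path's reactant end and C1-Br2 measuring 2.54 Å at the transition state. The forecast of 2.50 Å for C1-Br2 was 0.04 Å too short.

Now the new bond, N3-C1. The optimised structures have N3-C1 of length 1.52 Å at the product end of the path and N3-C1 measuring 2.04 Å in the transition state. The forecast of 2.10 Å for N3-C1 came out 0.06 Å too long.

The three reacting atoms make an angle N3-C1-Br2 of 163° at the transition state. The bonding there comes to a bond order of 0.33 for N3-C1 in the transition state and a bond order of 0.46 for C1-Br2.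

What remains is the energy. The calculation shows a barrier of 30.0 kcal/mol. The blind forecast of 19.0 kcal/mol for the barrier ended up 11.0 kcal/mol too low. The barrier is that of a single initial conformer. The potential aims to copy ωB97M-V with def2-TZVPD.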